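The forecaster's first thought on seeing the structures is that an isopropenyl group would have to walk across an enol ester. Let us put the reactant on the board, `C=[C:6](C)[C:3](=O)O/[CH:2]=[CH:1]/N`, and next to it the product, `C=[C:6](C)[C@@H:1](N)[C@@H:2]1O[C:3]1=O`. Reading the drawings only: C6 is the substituted carbon of the isopropenyl group and is attached to the carbonyl carbon C3. C3 is linked through the ester oxygen to C2, and C2 is doubly bonded to C1, which carries the amino group. In the product C6 sits on C1, and C3, C2 and the ester oxygen make up a ring of three atoms. So C3-C6 breaks, C6-C1 forms, C3-C2 forms, and C2-C1 drops to a single bond.

How does the forecaster get from there to numbers? The forecaster reasoned that the nitrogen on C1 would push electron density toward C2, and that this should help C2 attack C3. It reasoned that C1 would then be the site that receives the migrating C6. The forecaster thought that cutting a carbon-carbon single bond next to a carbonyl group should be costly. It also thought that the small ring should place the product above the reactant in energy. From these two points the forecaster concluded that the barrier should exceed that of ordinary pericyclic shifts. The forecaster argued that a transition state on the way to such a product should look like that product, that is, late. It expected the ring-closing contact between C3 and C2 to be a stretched single bond already. The forecaster judged that the contact between C6 and C1 would trail, since it thought this bond the most demanding one geometrically.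

Now we turn to the calculation, geometry before energy. At the saddle point the reacting atoms C3, C2, C1 and C6 form a ring of four atoms, and the structure has a single imaginary frequency of 674i cm-1. We begin with the ring-closing contact, where the optimised structure has a C3-C2 distance of 1.49 Å at the transition state. The forecast of 1.85 Å for C3-C2 is 0.36 Å longer than the calculated value. For scale, the finished bond shows a C3-C2 distance of 1.46 Å at the product end of the path. Next we look at the migrating group and where it is going, and here we find a C6-C1 distance of 2.09 Å at the transition state. On this distance, the forecast of 2.15 Å for C6-C1 is 0.06 Å longer than the calculated value and counts as a hit. The bond that C6 leaves started with a C3-C6 distance of 1.49 Å at the reactant end of the path, and the saddle point shows a C3-C6 distance of 1.80 Å at the transition state.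

What moves in the imaginary mode? C3-C6 makes up 54% of the stretching of the three forming and breaking bonds in the imaginary mode, and C6-C1 makes up 43% of the stretching of the three forming and breaking bonds in the imaginary mode. For the ring closure, C3-C2 makes up 4% of the stretching of the three forming and breaking bonds in the imaginary mode.

How far has each bond come? A word on definitions before that: charges are IAO charges and bond orders are Wiberg bond orders in the IAO basis, at B3LYP-D3(BJ)/def2-SVP. By that measure C3-C2 has made 90% of its change in bond order at the transition state. For the other two, C6-C1 has made 40% of its change in bond order, and C3-C6 has made 44% of its change in bond order. We also note C2-C1 with a bond order of 1.00. Over the whole set, on average the three forming and breaking bonds stand at 58% of their change in bond order. As to where the saddle point sits, the blind forecast that the transition state would be late does not hold: this is a central transition state. We can add that along the path the bonds change in one stage.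

That leaves the energies, and we fix the convention now: energies are given in electronic energy at ωB97M-V/def2-TZVP//B3LYP-D3(BJ)/def2-SVP in the gas phase, unless something else is named, and a barrier is counted from the minimum at the reactant end of the path. Between the two ends the calculation finds a reaction energy of 19.2 kcal/mol in electronic energy between the minima at the two ends of the path at ωB97M-V/def2-TZVP//B3LYP-D3(BJ)/def2-SVP in the gas phase. For the height of the saddle point we check two other functionals on the way. One yields a barrier of 89.2 kcal/mol in electronic energy above the minimum at the reactant end of the path at B3LYP-D3(BJ)/def2-SVP in the gas phase. Another yields a barrier of 90.5 kcal/mol in electronic energy above the minimum at the reactant end of the path at M06-2X/def2-TZVP//B3LYP-D3(BJ)/def2-SVP in the gas phase. Our reference treatment comes out with a barrier of 89.7 kcal/mol in electronic energy above the minimum at the reactant end of the path at ωB97M-V/def2-TZVP//B3LYP-D3(BJ)/def2-SVP in the gas phase. The blind forecast of 58.0 kcal/mol for the barrier in electronic energy above the minimum at the reactant end of the path at ωB97M-V/def2-TZVP//B3LYP-D3(BJ)/def2-SVP in the gas phase lies 31.7 kcal/mol under the calculated value.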